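In the reactant `CO[C@@:6]([O-:8])([C:2](C)=[O:3])[C:5](F)(F)F`, C6 carries four groups: a methoxy group, the oxygen O8 with the negative charge, a trifluoromethyl group through C5, and C2. C2 is a carbonyl carbon, double-bonded to O3, and it also bears a methyl group. In the product `CO[C:6](=[O:8])[C@@:2](C)([O-:3])[C:5](F)(F)F`, the trifluoromethyl group stands on C2, beside the methyl group, O3 with the negative charge, and C6. C6 now carries only the methoxy group, C2 and a double bond to O8.

Reading the two drawings side by side, C5-C2 forms and C6-C5 breaks. C2-O3 drops to a single bond, and O8-C6 rises to a double bond. The negative charge moves from O8 to O3.

As drawn, from left to right, this step is a 1,2-shift of a carbon group in the alkoxide adduct of an aliphatic 1,2-diketone, the migration step of the benzilic ester rearrangement.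

How high is the saddle point between these two structures? And does its height remain a single number when the kind of energy is varied?

A height needs a convention. Energies are given in electronic energy at ωB97M-V/def2-TZVP//B3LYP-D3(BJ)/ma-def2-SVP (with p functions on hydrogen) in a conductor-like polarizable continuum model of water, unless something else is named, and a barrier is counted from the reactant at its lowest located minimum; the geometries were optimised in that medium too. For the passage of the trifluoromethyl group from C6 to C2, the calculation gives a 24.8 kcal/mol barrier in electronic energy above the reactant at its lowest located minimum at ωB97M-V/def2-TZVP//B3LYP-D3(BJ)/ma-def2-SVP (with p functions on hydrogen) in a conductor-like polarizable continuum model of water.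

What happens when the zero-point energy enters? The step then has a 23.7 kcal/mol barrier in electronic energy with zero-point energy above the reactant at its lowest located minimum at ωB97M-V/def2-TZVP//B3LYP-D3(BJ)/ma-def2-SVP (with p functions on hydrogen) in a conductor-like polarizable continuum model of water.

The enthalpy of activation is the heat content of the saddle point minus that of the reactant at constant pressure, with the thermal motion of both counted in. For this kind of energy, the step has a 23.7 kcal/mol barrier in enthalpy above the reactant at its lowest located minimum at ωB97M-V/def2-TZVP//B3LYP-D3(BJ)/ma-def2-SVP (with p functions on hydrogen) in a conductor-like polarizable continuum model of water. At the geometry level, going from electronic energy to enthalpy at B3LYP-D3(BJ)/ma-def2-SVP (with p functions on hydrogen) in a conductor-like polarizable continuum model of water lowers the barrier, counted from the reactant at its lowest located minimum, by 1.1 kcal/mol.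

Free energy is the next kind to consider. With all vibrations treated alike, the step has a 23.6 kcal/mol barrier in free energy (harmonic, 1 atm) above the reactant at its lowest located minimum at ωB97M-V/def2-TZVP//B3LYP-D3(BJ)/ma-def2-SVP (with p functions on hydrogen) in a conductor-like polarizable continuum model of water.

What does a separate treatment of the low modes do? It gives a 23.5 kcal/mol barrier in free energy (low modes after Grimme, 1 atm) above the reactant at its lowest located minimum at ωB97M-V/def2-TZVP//B3LYP-D3(BJ)/ma-def2-SVP (with p functions on hydrogen) in a conductor-like polarizable continuum model of water. At the geometry level, going from electronic energy to free energy (low modes after Grimme, 1 atm) at B3LYP-D3(BJ)/ma-def2-SVP (with p functions on hydrogen) in a conductor-like polarizable continuum model of water lowers the barrier, counted from the reactant at its lowest located minimum, by 1.3 kcal/mol.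

The standard state remains to be varied. For the harmonic treatment, the new state gives a 23.6 kcal/mol barrier in free energy (harmonic, 1 M) above the reactant at its lowest located minimum at ωB97M-V/def2-TZVP//B3LYP-D3(BJ)/ma-def2-SVP (with p functions on hydrogen) in a conductor-like polarizable continuum model of water. With the low modes treated separately, it gives a 23.5 kcal/mol barrier in free energy (low modes after Grimme, 1 M) above the reactant at its lowest located minimum at ωB97M-V/def2-TZVP//B3LYP-D3(BJ)/ma-def2-SVP (with p functions on hydrogen) in a conductor-like polarizable continuum model of water.

Where does the step lead? It leads to the product, with the negative charge on O3.

The step shows a reaction energy of -4.5 kcal/mol in electronic energy between the minima at the two ends of the path at ωB97M-V/def2-TZVP//B3LYP-D3(BJ)/ma-def2-SVP (with p functions on hydrogen) in a conductor-like polarizable continuum model of water. The path shows a reaction energy of -3.7 kcal/mol in electronic energy between the minima at the two ends of the path at B3LYP-D3(BJ)/ma-def2-SVP (with p functions on hydrogen) in a conductor-like polarizable continuum model of water.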